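We begin with three aromatic ring systems strung along one chain: a quinoline, a triazole and a phenyl ring. `CC[C@@](O)(c1cn(Cc2c[cH:4][c:6]3c(c2)nc(C(N)=O)[cH:2][c:1]3-[c:5]2[cH:8]cc(Cl)c[c:9]2[F:3])nn1)C(F)(F)F` The quinoline is the hub. Its pyridine half carries a carboxamide on the carbon beside the ring nitrogen; C2 follows that carbon, and C1 follows C2. From C1 the single bond C1-C5 reaches the phenyl ring, which carries a chlorine opposite C5 and the fluorine F3 on C9. The benzene half of the quinoline carries a methylene leading to a nitrogen of the triazole, and the triazole bears a carbon with a hydroxyl, an ethyl and a trifluoromethyl group. Geometries and energies were computed with OrbMol v2, a neural network potential. Our attention goes to C1-C5 alone, with the methylene arm and its triazole at the far side of the quinoline. The step is a rotation about the bond between two aromatic rings, by way of the flat form. Next to the axis, C6 belongs to a fused ring, C2 bears a hydrogen, C9 bears a fluorine and C8 bears a hydrogen. We name the hydrogens after their carbons: H2 on C2, H8 on C8, and H4 on the quinoline carbon bonded to C6.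

How far does one ring stand turned against the other at the start? Which pair of atoms comes closest as the rings line up? Does the bond C1-C5 stretch on the way up, and does the angle at C1 open? What does the passage cost?

In the flat form C6 lines up with C8, and C2 with C9. At the start the twist of one ring against the other is about 60°, at the saddle point 10°, at the end about 60°. At the saddle point the torsion angle C6-C1-C5-C9 comes to 167°. At the saddle point, where C6 meets C8, H4···H8 is down to 1.63 Å. Where C2 passes C9, H2···F3 closes to 1.98 Å at the saddle point. C1-C5 is 1.49 Å at the start, 1.50 Å at the saddle point and 1.49 Å at the end. The potential's training target was ωB97M-V/def2-TZVPD, which it reproduces approximately. The angle C6-C1-C5 reads 126° at the saddle point, against 121° at the start and 121° at the end. Numbers mean electronic energy, gas phase, with barriers from the starting form. The passage costs a 15.4 kcal/mol barrier. Only one starting conformer was followed. The end lies at 0.2 kcal/mol against the start, which counts as level. The passage with C6 facing C9 was not computed.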